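The reactant end of the path holds two separate molecules, `c1ccc([N+:7](=[CH2:5])[O-:8])cc1` and `COC(=O)C[C:4]#[CH:6]`, and the change as drawn is `c1ccc([N+:7](=[CH2:5])[O-:8])cc1.COC(=O)C[C:4]#[CH:6]>>COC(=O)C[C:4]1=[CH:6][CH2:5][N:7](c2ccccc2)[O:8]1`. In the first molecule, N7 carries a phenyl ring and a formal positive charge. It is double-bonded to the methylene carbon C5 and single-bonded to O8, which carries a formal negative charge. In the second molecule, C4 and C6 are joined by a triple bond. C6 is the terminal carbon and bears a hydrogen, while C4 bears a methylene group that leads to the ester group. The step drawn here, read from left to right, is a 1,3-dipolar cycloaddition of a nitrone to an alkyne.

The product is a neutral molecule with a ring of five atoms, in the sequence C4, C6, C5, N7, O8. Two bonds form, C5-C6 and O8-C4. C5-N7 drops to a single bond, and C6-C4 is drawn as a double bond in the product. N7 keeps its phenyl ring and stays joined to O8, and C4 keeps its side chain with the ester group. The bonds to watch along the path are therefore C5-C6 and O8-C4, the two that are new. The bond orders are of Wiberg's kind, in the IAO basis and the charges are IAO charges. Unless something else is named, an energy here is an electronic energy at B3LYP-D3(BJ)/def2-SVP in the gas phase and a barrier is counted from the complex of the two partners.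

Where on the path does the transition state lie? The transition state comes at 38% of the stretch of the path in which the bonds change. How far have the bond changes come at that point? Judged by how far the bond changes have come at the transition state, 30% on average (under 40% early, over 60% late), the transition state is early; the per cent of the stretch says where it lies on the way, which is another measure. At the transition state the reacting atoms form a ring of five atoms, made up of C4, C6, C5, N7 and O8.

What separates C5 from C6, and O8 from C4, at this saddle point? 38% of the way along the stretch of the path in which the bonds change, the electronic energy at B3LYP-D3(BJ)/def2-SVP in the gas phase lies 12.7 kcal/mol above the complex of the two partners; C5-C6 measures 2.17 Å (bond order 0.35), O8-C4 measures 2.19 Å (0.27). How high is the barrier that this saddle point defines? The calculation gives a 12.7 kcal/mol barrier in electronic energy above the complex of the two partners at B3LYP-D3(BJ)/def2-SVP in the gas phase. Beside it stands a 16.2 kcal/mol barrier in electronic energy above the complex of the two partners at ωB97M-V/def2-TZVP//B3LYP-D3(BJ)/def2-SVP in the gas phase. The path runs in one stage.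

Past the saddle point, the atoms to look at are still C5 and C6, and O8 and C4. What do these two new bonds measure at the close of the stretch? 100% of the way along the stretch of the path in which the bonds change, the electronic energy at B3LYP-D3(BJ)/def2-SVP in the gas phase lies 39.0 kcal/mol below the complex of the two partners; C5-C6 measures 1.55 Å (bond order 0.98), O8-C4 measures 1.45 Å (0.96). From the point at 100% of that stretch the energy has 7.4 kcal/mol yet to fall to the minimum at the product end of the path. The step as a whole has a reaction energy that comes to -46.4 kcal/mol in electronic energy between the minima at the two ends of the path at B3LYP-D3(BJ)/def2-SVP in the gas phase.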